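`CO[B:9](OC)[CH2:6][CH:4]=[CH2:8].FC[CH:5]=[O:7]`

Two methoxy groups sit on boron B9 in `CO[B:9](OC)[CH2:6][CH:4]=[CH2:8]`, next to the methylene carbon C6, and a fluoromethyl group sits on the carbonyl carbon C5 of `FC[CH:5]=[O:7]`. The product as drawn is `CO[B:9](OC)[O:7][C@@H:5](CF)[CH2:8][CH:4]=[CH2:6]`. The step drawn here, read from left to right, is an allylboration of an aldehyde. Boron B9 in the first molecule carries the allyl chain through C6; C6 is joined to C4, and C4 is joined by a double bond to the terminal methylene carbon C8. The second molecule is fluoroacetaldehyde, with C5 bearing one hydrogen and joined by a double bond to O7. C8-C5 forms, linking the alkene end of the chain to the carbonyl carbon. B9-O7 forms, linking boron to the carbonyl oxygen. C6-B9 breaks. Within the chain, C4-C6 rises to a double bond and C8-C4 drops to a single bond, while O7-C5 also drops to a single bond. In the product the chain hangs from C5 through C8, and C6 is the terminal methylene carbon. C5 there carries hydrogen, the fluoromethyl group, O7 and C8, and it is drawn as one stereoisomer at that centre. Every structure stays as optimised in the gas phase; a solvent model changes the energy alone; every barrier is taken from the separated molecules; the barriers told here are electronic energies, all at B3LYP-D3(BJ)/def2-SVP. The path computed for this step runs through the boat saddle point, though the chair is lower in energy. The barrier of this step is 4.6 kcal/mol in the gas phase, 5.3 kcal/mol in a conductor-like polarizable continuum model of toluene: a change of +0.7 kcal/mol. Looking at all 56 counted steps of this class, the shift of the barrier has +0.7 kcal/mol as its median and +0.4 kcal/mol to +1.3 kcal/mol as the span of eight in ten; this step is one of the counted; it lies within that span. Should a further step of the class come up, to get the barrier in the conductor-like model of toluene, add 0.7 kcal/mol to the one in the gas phase, the margin being 0.6 kcal/mol (so far does the span reach from its median); the margin takes up the spread of the shift: how near a continuum model comes to a real solvent is another matter; more than half of the median shift is margin here (0.6 kcal/mol of 0.7 kcal/mol): the direction carries to a further step, the size much less so. For the step at hand, 4.6 kcal/mol plus 0.7 kcal/mol gives 5.3 kcal/mol, the very value computed in the conductor-like model of toluene, to the tenth; without the 0.7 kcal/mol of the rule the gap is 0.7 kcal/mol. This step's gas-phase barrier is better taken from ωB97M-V/def2-TZVP, which on the same geometries gives 11.8 kcal/mol.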